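Which groups sit on the reacting atoms in `C[CH:5]=O.C=[C:7]=[C:3](C)N>>C=[CH:7][C@:3](C)(N)[C:5](C)=O`? On the left, C5 is the carbonyl carbon of the aldehyde: it carries a methyl group, the oxygen and H5. C3 belongs to the allene: it carries a methyl group and an amino group, and it is double-bonded to C7, the central carbon, whose other double bond runs to a methylene end.

Which bonds have to change to reach the right-hand side? H5 leaves C5 and ends on C7, so C5-H5 breaks and C7-H5 forms. C3-C5 forms as well, and C3-C7 drops to a single bond. The drawn product has four different groups on C3: the methyl group, the amino group, an acetyl group built on C5 and a vinyl group built on C7.

What shape do the reacting atoms take on the way? At the saddle point they form a ring of four atoms: C3, C5, H5 and C7. That saddle point and the minima on both sides were optimised at B3LYP-D3(BJ)/def2-SVP, the geometry's own level; every other level named here is a single point on those geometries.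

How much does the barrier of this step depend on the level at which its energy is taken? For what comes next, barriers are counted from the separated molecules; unless something else is named they are given in electronic energy, in the gas phase, at B3LYP-D3(BJ)/def2-SVP.

What does the dispersion term do to this barrier? In the calculation, at B3LYP-D3(BJ)/def2-SVP, in electronic energy, the D3(BJ) dispersion term lowers the barrier, counted from the separated molecules, by 6.5 kcal/mol.

And what does going to ωB97M-V/def2-TZVP do, with another functional and another basis set? For this saddle point, set against B3LYP-D3(BJ)/def2-SVP, ωB97M-V/def2-TZVP//B3LYP-D3(BJ)/def2-SVP raises the barrier, counted from the separated molecules, by 3.3 kcal/mol, both in electronic energy in the gas phase.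

That leaves the barriers themselves, in the same order of levels. How high is the barrier at each level? For the step as drawn, the barrier in electronic energy above the separated molecules in the gas phase, always with the saddle point and the minima on both sides as optimised at B3LYP-D3(BJ)/def2-SVP, comes to 50.7 kcal/mol at B3LYP-D3(BJ)/def2-SVP, 57.2 kcal/mol at B3LYP/def2-SVP and 54.0 kcal/mol at ωB97M-V/def2-TZVP.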